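What does "the barrier" mean for the step `O=C1[C@H]2[C@@]([C@@H](C(C)=C1)[CH:8]=[O:7])(C)CCCC2(C)C.C1CC[CH:1]=[C:10]([N:4]2[C@@H](CCC2)[C:11]([OH:6])=O)C1>>[C@@H]1([C@@H:8]([C@@H:1]2CCCC/[C:10]2=[N+:4]2/[C@H]([C:11](=O)[O-:6])CCC2)[OH:7])C(C)=CC([C@@H]2C(C)(CCC[C@@]12C)C)=O`?

The bonds to be made are C8-C1 and O7-H6, and the bond to be broken is H6-O6. C8 is the aldehyde carbon of the substrate, and O7 is its oxygen. C1 is the ring carbon at the double bond of the cyclohexanone proline enamine, and H6 is bonded to O6 of its carboxylic acid group. C10-C1 becomes single, N4-C10 turns into a double bond, and C8-O7 drops to a single bond. In the product N4 bears a formal positive charge and O6 a formal negative charge. As drawn, the step is an addition of a proline enamine to an aldehyde.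

How high is the saddle point? How does its number respond to the kind of energy, and to the zero of the count?

For the numbers, barriers count from the separate molecules, as gas-phase electronic energy, unless said otherwise. A neural network potential named OrbMol v2 gave both geometries and energies. The saddle point carries a 9.2 kcal/mol barrier above the separate molecules, in electronic energy. The path was followed from one initial conformer.

The next kind of energy on hand is free energy. The treatment of low modes after Grimme gives each vibration an entropy between that of a harmonic oscillator and that of a free rotor, nearer the rotor the softer the vibration, while zero-point energy and enthalpy stay harmonic. On the scale of free energy (Grimme's treatment of low modes, 1 atm and 298 K), the barrier counted from the separated molecules lies 18.1 kcal/mol above its value in electronic energy. The saddle point then carries a 27.3 kcal/mol barrier above the separate molecules, in free energy.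

From where is the barrier counted? Two molecules react here, and that offers two zeros. The electronic barrier is 10.6 kcal/mol higher from the partners' complex than from the separated molecules. The same saddle point has a 19.8 kcal/mol barrier above the complex of the two partners, in electronic energy. Its counterpart is a 22.8 kcal/mol barrier above the partners' complex, in free energy.

This step has a reaction energy of 2.8 kcal/mol between the two end minima (from the complex, not from the separate molecules), in electronic energy. The potential mimics ωB97M-V with def2-TZVPD. A shift fitted to DFT on steps of this kind lowered the energy of the saddle point by three tenths of a kcal/mol.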